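Bonds to make and break in `C[C:10](=[O:5])[C:9](C1CCC1)=[C:2]=[O:4].C[C:7](C(F)(F)F)=[O:3]>>C[C:10]1=[C:9](C2CCC2)[C:2](=[O:4])[O:3][C@:7](C)(C(F)(F)F)[O:5]1`: O5-C7 and C2-O3 are the two that form, and none is drawn as breaking outright. The step drawn here, read from left to right, is a [4+2] cycloaddition of an alpha-oxoketene with a carbonyl compound to a 1,3-dioxin-4-one. One molecule, `C[C:10](=[O:5])[C:9](C1CCC1)=[C:2]=[O:4]`, has C9 at its centre. C9 is bonded to C10, the carbonyl carbon of an acetyl group with O5 as its oxygen, doubly bonded to C2, the ketene carbon that holds O4, and bonded to a cyclobutyl group as well. The other molecule, `C[C:7](C(F)(F)F)=[O:3]`, is a ketone: C7 bears a methyl group and a trifluoromethyl group and is doubly bonded to O3. Each new bond joins a carbonyl oxygen of one molecule to a carbonyl-type carbon of the other: O5 of the acetyl group bonds to C7, and O3 bonds to the ketene carbon C2. The product, `C[C:10]1=[C:9](C2CCC2)[C:2](=[O:4])[O:3][C@:7](C)(C(F)(F)F)[O:5]1`, has a six-membered ring running C2, O3, C7, O5, C10, C9. C7-O3 drops to a single bond. O5-C10 drops to a single bond, and C9-C2 drops to a single bond. C10-C9 rises to a double bond, and this ring double bond carries the methyl group on C10 and the cyclobutyl group on C9. C7 ends up with four different groups, O3, O5, methyl and trifluoromethyl, and the product is drawn as one configuration at that carbon. Every barrier here is an electronic energy at B3LYP-D3(BJ)/def2-SVP; every structure stays as optimised in the gas phase; a solvent model changes the energy alone; a barrier is counted from the separated molecules. For this step the calculation gives a barrier of 3.1 kcal/mol in the gas phase and of 4.4 kcal/mol in a conductor-like polarizable continuum model of toluene: the change of medium shifts the barrier by +1.3 kcal/mol. With 86 steps of this class counted, the shift of the barrier has +1.4 kcal/mol as its median and +0.6 kcal/mol to +1.8 kcal/mol as the span of eight in ten; this step is one of the counted; it lies within that span. If a further step of this class is in question, its barrier in the gas phase plus 1.4 kcal/mol stands for the one in the conductor-like model of toluene, plus or minus 0.8 kcal/mol, the farthest that the span runs from its median; the margin is as wide as the shift scatters in the class and says nothing of a model's accuracy; at 0.8 kcal/mol the margin is over half of the median's 1.4 kcal/mol: the rule says which way the barrier shifts rather than how far. For the step at hand, 3.1 kcal/mol plus 1.4 kcal/mol gives 4.5 kcal/mol, and the calculation in the conductor-like model of toluene has 4.4 kcal/mol, and that leaves 0.1 kcal/mol, inside the margin; without the 1.4 kcal/mol of the rule the gap is 1.3 kcal/mol.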